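`CC(=O)[C:9](C)=[N+:4]=[N-:6].N#CC[C:7]#[CH:3]>>CC(=O)[C@@:9]1(C)[N:4]=[N:6][CH:3]=[C:7]1CC#N`

`CC(=O)[C:9](C)=[N+:4]=[N-:6].c1cc([C:7]#[CH:3])ccn1>>CC(=O)[C@@:9]1(C)[N:4]=[N:6][CH:3]=[C:7]1c1ccncc1`

Read from left to right, both reactions drawn here are of one class: each is a 1,3-dipolar cycloaddition of a diazo compound to an alkyne.

The single change between the two structures is the group on C7: a cyanomethyl group in the cyanomethyl member, where a methylene carbon links C7 to a cyano group, and a 4-pyridyl group in the 4-pyridyl member, where C7 is bonded to the ring carbon opposite the pyridine nitrogen. The diazo compound is the same in both reactions: C9 carries a methyl group and an acetyl group and is double-bonded to N4, with a formal positive charge on N4 and a formal negative charge on N6. In each alkyne, a triple bond joins C7, the internal carbon, to C3, the terminal carbon that carries the hydrogen. Two bonds form in each member: C9-C7 and N6-C3. The changed group therefore sits directly on an atom that gains a bond. As drawn, no bond breaks: C9-N4 drops to a single bond, and C7-C3 is a double bond in the product. Each product is a five-membered ring of C9, N4, N6, C3 and C7, with a nitrogen-nitrogen double bond on one side and the carbon-carbon double bond on the other. C9 is a stereocentre in the ring and holds the methyl and acetyl groups, and the varied group remains on C7.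

Every barrier below is an electronic energy in the gas phase; the zero of both barriers is the separated molecules; no lower barrier is named where the two lie within 1.0 kcal/mol; the energies at both levels rest on the geometries optimised at B3LYP-D3(BJ)/def2-SVP.

At B3LYP/def2-SVP one finds a barrier of 20.4 kcal/mol for the cyanomethyl member and of 22.8 kcal/mol for the 4-pyridyl member, a gap of 2.4 kcal/mol with the cyanomethyl member as the lower.

The barriers at B3LYP-D3(BJ)/def2-SVP are 11.1 kcal/mol for the cyanomethyl member and 12.0 kcal/mol for the 4-pyridyl member; the gap, 0.9 kcal/mol, is too close to call.

Between B3LYP/def2-SVP and B3LYP-D3(BJ)/def2-SVP the two barriers move by -9.3 kcal/mol (the cyanomethyl member) and -10.8 kcal/mol (the 4-pyridyl member); taken as the 4-pyridyl member's barrier less the cyanomethyl member's, the gap is +2.4 kcal/mol at B3LYP/def2-SVP and +0.9 kcal/mol at B3LYP-D3(BJ)/def2-SVP, a move of 1.5 kcal/mol.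

Across 327 counted pairs of 313 reactions in this class, 6.9 kcal/mol is the median size of a barrier's move and 0.7 kcal/mol that of a gap's; eight of ten gaps move by 1.8 kcal/mol or less; counted over the 238 pairs whose gap is called at B3LYP/def2-SVP: the same order at B3LYP-D3(BJ)/def2-SVP in 184, the other order in 11, too close to call in 43; the count holds this pair too.

For a further pair of this class, the gap at B3LYP/def2-SVP carries over to B3LYP-D3(BJ)/def2-SVP as it is, within 1.8 kcal/mol in eight cases of ten; against a gap's 0.7 kcal/mol, a barrier's own median move is 6.9 kcal/mol: twice as much or more; what is counted is how the change of level carries through a pair, not the error of either level.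

Worked on this pair: a move of 1.5 kcal/mol, within the 1.8 kcal/mol that eight of ten keep; the cyanomethyl member has the lower barrier at B3LYP/def2-SVP; at B3LYP-D3(BJ)/def2-SVP the two are too close to call.

How often such an estimate holds was counted on some computed cases of the class; for further cases it may hold less often.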